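Look at the groups in this reaction as drawn: `C[C:7]1=[C:6](C)[C@H:2](Oc2ccccc2)[C:5]1=O>>C[C:7](/[C:6](C)=[CH:2]/Oc1ccccc1)=[C:5]=O`. On the left you have a ring of four carbons, a cyclobutenone. What sits on it? C5 carries the ring's carbonyl oxygen and no other group. C2, bonded to C5, holds one hydrogen and a phenoxy group attached through its oxygen, and it is the one stereocentre of the ring as drawn. C6 and C7 each carry a methyl group, and the ring's carbon-carbon double bond joins them. Walk round the ring and you meet C5, C2, C6, C7, then C5 again.

Now go to the right side. What has become of the ring? It is gone: you are looking at an open chain, and C5 and C2 stand at its two ends. C5 is now the middle carbon of a ketene, doubly bonded to its oxygen on one side and to C7 on the other. C7 still has its methyl group and is singly bonded to C6. C6 still has its methyl group and is doubly bonded to C2. C2 still has its hydrogen and its phenoxy group, but it is now an alkene carbon, and the stereocentre is gone.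

Has anything left the molecule? No: the same atoms stand on both sides, and this is an isomerisation. Count the changes and you find one bond that breaks, C5-C2, and none that forms. The other three changes are changes of order. So the whole step is a ring opening that turns a cyclobutenone into a ketene with an alkene attached. How high is the barrier to it?

No structure was relaxed in a solvent: each number there rests on single points at the gas-phase geometries and is set against the gas phase; energies are electronic, at B3LYP-D3(BJ)/def2-SVP, the barrier counted from the minimum at the reactant end of the path; 0.5 kcal/mol or less counts as about the same. In the calculation, the opening of this ring carries a barrier of 24.8 kcal/mol in the gas phase. Acetonitrile raises the barrier by 1.7 kcal/mol in the conductor-like model and raises it by 2.2 kcal/mol in SMD. Toluene raises the barrier by 0.9 kcal/mol in the conductor-like model and raises it by 1.4 kcal/mol in SMD. In the conductor-like model the barrier comes out 0.8 kcal/mol higher in acetonitrile than in toluene. The charges are IAO charges. The labelled atoms are the ring carbons of the reactant, with C5 the carbonyl carbon, C2 the carbon bearing the phenoxy group, and C6 and C7 the carbons bearing the methyl groups; at them C5-C2 breaks, C5-C7 rises to a double bond, C6-C2 rises to a double bond and C7-C6 drops to a single bond. At the transition state the labelled atoms bear about as much charge, signs aside, as at the reactant end of the path. Of every 100 steps computed alike whose labelled atoms bear about as much charge, signs aside, at the transition state, acetonitrile in the conductor-like model lowers the barrier in 51, leaves it about the same in 33 and raises it in 16: this step is one of the 16 with the higher barrier; in SMD acetonitrile raises this step's barrier.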